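Only the structures, the bonds that change, the level, the medium and the question lay open to the forecaster. It had no number of the calculation. The step as drawn is `Cc1cc(Cl)c[c:7]([N:3]=[N+:1]=[N-:2])[n:8]1>>Cc1cc(Cl)c[c:7]2[n:3][n:1][n:2][n:8]12`. The step drawn here, read from left to right, is an azide-tetrazole ring closure.

The drawing shows a six-membered ring that holds N8, with a methyl group on one carbon beside N8 and a chlorine on the carbon across from N8. The azide group stands on C7, the other neighbour of N8, and N2 is its outer atom. The new bond is N8-N2, which joins that outer atom to the ring nitrogen. The product carries a five-membered ring of four nitrogens and one carbon, fused to the six-membered ring.

What height should the barrier have? The forecaster reasoned that density from the lone pair on N8 would flow into the azide end. It reasoned that the chlorine would pull density away from N8 and raise the barrier somewhat. The methyl group was expected to help slightly. The forecaster reasoned that no bond would be fully broken. It expected a barrier a little above that of the same ring without the chlorine.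

What should the new bond look like at the transition state? The forecaster reasoned that the main work would be bending the azide and building up partial bonding. N8-N2 should therefore still be long at that point, with the azide bent well away from linearity.

Where on the path should the transition state lie? The forecaster expected the closure to release energy in the gas phase, and it concluded that the transition state should be early.

Now the height. Unless something else is named, an energy here is an electronic energy at ωB97M-V/def2-TZVP on geometries from B3LYP-D3(BJ)/def2-SVP in the gas phase and a barrier is counted from the minimum at the reactant end of the path. The calculation arrives at a barrier that comes to 19.8 kcal/mol above the minimum at the reactant end of the path, in electronic energy at ωB97M-V/def2-TZVP//B3LYP-D3(BJ)/def2-SVP in the gas phase. The blind forecast of 21.0 kcal/mol for the barrier in electronic energy above the minimum at the reactant end of the path at ωB97M-V/def2-TZVP//B3LYP-D3(BJ)/def2-SVP in the gas phase was 1.2 kcal/mol too high, which counts as a hit. The whole step comes with a -4.8 kcal/mol reaction energy between the minima at the two ends of the path, in electronic energy at ωB97M-V/def2-TZVP//B3LYP-D3(BJ)/def2-SVP in the gas phase.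

Next, the distance across the closing ring. The optimised saddle point has N8-N2 at 1.99 Å at the transition state. The forecast of 2.05 Å for N8-N2 was 0.06 Å too long, which counts as a hit. The closed structure has N8-N2 at 1.36 Å at the product end of the path.

What happens to the charges on the two atoms that join? By bond order is meant the Wiberg bond order in the IAO basis, by charge the IAO charge, at B3LYP-D3(BJ)/def2-SVP. The computed structures have N8 with a charge of -0.33 e at the reactant end of the path and N8 with a charge of -0.20 e at the transition state. The outer azide atom comes with N2 with a charge of -0.13 e at the reactant end of the path and N2 with a charge of -0.07 e at the transition state.

How far has the closure come at the saddle point? The new bond shows an N8-N2 bond order of 0.44, and N8-N2 has covered 36% of the way to its product bond order. Two further bonds belong to the picture, with a C7-N3 bond order of 1.18 and an N1-N2 bond order of 2.10. The path runs in one stage. The blind forecast that the transition state would be early holds: this is an early transition state.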